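The acetyl member: `CC(=O)[CH:2]=[N+:8]=[N-:4].COC(=O)C[C:5]#[CH:3]>>COC(=O)C[C:5]1=[CH:3][N:4]=[N:8][C@H:2]1C(C)=O`. The methyl member: `C[CH:2]=[N+:8]=[N-:4].COC(=O)C[C:5]#[CH:3]>>COC(=O)C[C:5]1=[CH:3][N:4]=[N:8][C@@H:2]1C`. The two reactions shown share their class: either one, taken from left to right as drawn, is a 1,3-dipolar cycloaddition of a diazo compound to an alkyne.

The single change between the two structures is the group on C2: an acetyl group in the acetyl member, a methyl group in the methyl member. The left-hand side of each reaction holds two separate molecules: a diazo compound with the atom chain C2, N8, N4, and an alkyne whose terminal carbon is C3 and whose internal carbon, C5, carries a methylene group joined to a methyl ester group. The right-hand side of each holds one molecule, with a five-membered ring made up of C2, C5, C3, N4 and N8. Two bonds stand on the right-hand side that are absent on the left-hand side: C2-C5 and N4-C3. C2-N8 drops to a single bond. C5-C3, a triple bond on the left-hand side, is a double bond on the right-hand side. The formal positive charge on N8 and the formal negative charge on N4 are gone on the right-hand side. The changed group sits directly on C2, an atom whose bonds change, on both sides: at the carbon end of the diazo unit on the left, and on the ring carbon between N8 and C5 on the right.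

One definition serves both members: right-hand side less left-hand side, taken between the separate, relaxed molecules of the two sides; reactants and products keep their gas-phase structures, and the solvent model is applied to these in a single-point calculation; only the medium changes; the reaction energies stay electronic and at B3LYP-D3(BJ)/def2-SVP; two reaction energies within 1.0 kcal/mol of each other are too close to call; otherwise the more negative one is named as the lower. For the reaction energy in the gas phase the calculation returns -52.0 kcal/mol for the acetyl member and -59.0 kcal/mol for the methyl member; the difference comes to 7.0 kcal/mol, and the lower value belongs to the methyl member. The reaction energies in a conductor-like polarizable continuum model of acetonitrile are -48.8 kcal/mol (the acetyl member) and -59.2 kcal/mol (the methyl member); the difference comes to 10.4 kcal/mol, and the lower value belongs to the methyl member. Subtracting the acetyl member's reaction energy from the methyl member's gives the energy of a formal exchange: the methyl member's reaction forwards, the acetyl member's backwards. The acetyl member's reaction energy shifts by +3.2 kcal/mol between the gas phase and the conductor-like model of acetonitrile; the methyl member's shifts by -0.2 kcal/mol; that takes the difference from -7.0 kcal/mol to -10.4 kcal/mol: a change of 3.4 kcal/mol. In this class, where 329 pairs of 315 reactions are counted, by size, reaction energies shift by 1.0 kcal/mol in the median and differences change by 0.6 kcal/mol; eight in ten differences change by no more than 1.6 kcal/mol; ranking is possible in the gas phase for 261 pairs: in the conductor-like model of acetonitrile the ranking comes out the same in 227, opposite in none, too close to call in 34; this pair was itself counted. If a further pair from the class is to be judged, estimate the difference in the conductor-like model of acetonitrile by the one in the gas phase; eight times out of ten the two lie within 1.6 kcal/mol; of the 261 ranked pairs the ranking survives in 227; one reaction energy alone shifts by 1.0 kcal/mol in the median, more than the 0.6 kcal/mol of a difference but short of double; the counts compare one setting with the other and give no verdict on the continuum model. The rule, applied to this pair, misses by 3.4 kcal/mol, outside the 1.6 kcal/mol allowed; and the methyl member keeps the lower reaction energy from the gas phase to the conductor-like model of acetonitrile.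

How often such an estimate holds was counted on some computed cases of the class; for further cases it may hold less often.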